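Notes on one saddle point, four levels.

Bonds to make in `CC(=O)[N-:1]/[N+:7](C)=[N:2]/C.CS[C:4]#[C:8]C>>CS[C:4]1=[C:8](C)[N:1](C(C)=O)[N:7](C)[N:2]1C`: N2-C4 and N1-C8. No bond is drawn as breaking outright. C4-C8 is drawn triple on the left and double on the right, and N2-N7 drops to a single bond.

Reading the left side: N1 carries the acetyl group and the formal negative charge, N7 in the middle carries a methyl group and the formal positive charge, and N2 at the other end carries a methyl group. In the other molecule, C4 carries the methylthio group and C8 a methyl group. N2 ends up on the carbon that bears sulfur, N1 on the carbon that bears the methyl group. The product has a five-membered ring of N1, N7, N2, C4 and C8, with C4-C8 as its double bond, and both formal charges are gone. As drawn, from left to right, this step is a 1,3-dipolar cycloaddition of an azimine to an alkyne.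

The saddle point and the minima on both sides were optimised at B3LYP-D3(BJ)/def2-SVP. At the saddle point the reacting atoms form a ring of five atoms. Every other level below is a single point on those geometries.

Open questions for this saddle point. What does a change of basis set alone do to the barrier? What does a change of functional alone do? What does a level that differs in both do? And what is the reaction energy at each of the four levels?

One convention for these notes: energies are given in electronic energy at B3LYP-D3(BJ)/def2-SVP in the gas phase, unless something else is named, and a barrier is counted from the separated molecules.

Basis set alone: going from B3LYP-D3(BJ)/def2-SVP to B3LYP-D3(BJ)/6-31G(d)//B3LYP-D3(BJ)/def2-SVP, in electronic energy in the gas phase, moves the barrier, counted from the separated molecules, by 0.2 kcal/mol, which counts as about the same. Next, with the basis set kept and the functional swapped, going from B3LYP-D3(BJ)/def2-SVP to PBE0-D3(BJ)/def2-SVP//B3LYP-D3(BJ)/def2-SVP, in electronic energy in the gas phase, moves the barrier, counted from the separated molecules, by 0.6 kcal/mol, which counts as about the same. Then a level with another functional and another basis set: going from B3LYP-D3(BJ)/def2-SVP to ωB97X-D/6-311+G(d,p)//B3LYP-D3(BJ)/def2-SVP, in electronic energy in the gas phase, raises the barrier, counted from the separated molecules, by 6.9 kcal/mol.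

Now the barriers themselves: with the saddle point and the minima on both sides kept as optimised at B3LYP-D3(BJ)/def2-SVP, the barrier in electronic energy above the separated molecules in the gas phase comes to 4.0 kcal/mol at B3LYP-D3(BJ)/def2-SVP, 3.7 kcal/mol at B3LYP-D3(BJ)/6-31G(d), 3.4 kcal/mol at PBE0-D3(BJ)/def2-SVP and 10.9 kcal/mol at ωB97X-D/6-311+G(d,p).

On to the far end of the step, the product `CSC1=C(C)N(C(C)=O)N(C)N1C` against the two reactants `C/N=[N+](\C)[N-]C(C)=O` and `CC#CSC`. The geometry's own level gives the step a reaction energy of -68.9 kcal/mol in electronic energy between the separate, relaxed molecules of the two sides at B3LYP-D3(BJ)/def2-SVP in the gas phase. With the basis set swapped, the step has a reaction energy of -67.3 kcal/mol in electronic energy between the separate, relaxed molecules of the two sides at B3LYP-D3(BJ)/6-31G(d)//B3LYP-D3(BJ)/def2-SVP in the gas phase. With the functional swapped, the step has a reaction energy of -77.0 kcal/mol in electronic energy between the separate, relaxed molecules of the two sides at PBE0-D3(BJ)/def2-SVP//B3LYP-D3(BJ)/def2-SVP in the gas phase. With both swapped, the step has a reaction energy of -67.7 kcal/mol in electronic energy between the separate, relaxed molecules of the two sides at ωB97X-D/6-311+G(d,p)//B3LYP-D3(BJ)/def2-SVP in the gas phase.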